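The groups at the reacting atoms stand in the reaction as drawn, `C[C:7]#[N+:4][CH2-:2].C[C:1]#[C:6]Cc1ccccc1>>C[C:7]1=[N:4][CH2:2][C:1](C)=[C:6]1Cc1ccccc1`. The step drawn here, read from left to right, is a 1,3-dipolar cycloaddition of a nitrile ylide to an alkyne. In the nitrile ylide, C7 carries a methyl group and is triple-bonded to N4, the atom with the formal positive charge. N4 is also joined to C2, a methylene end with the formal negative charge. In the alkyne, C1 carries a methyl group and C6 a benzyl group, whose phenyl ring is separated from C6 by one methylene carbon. Two bonds form: C7-C6 joins the methyl-bearing carbon of the ylide to the benzyl-bearing carbon of the alkyne, and C2-C1 joins the methylene end to the methyl-bearing carbon of the alkyne. The triple bond C6-C1 becomes a double bond, and the triple bond at N4 likewise becomes a double bond to C7. The product is a neutral five-membered ring of C7, N4, C2, C1 and C6, with no formal charges, and C2 is its one methylene carbon. As its zero a barrier has the separated molecules; barriers are told in electronic energy, at B3LYP-D3(BJ)/def2-SVP; nothing was optimised in a solvent model: the gas-phase geometries are kept, and the energy in such a model is computed on them as they are. From the gas phase to a conductor-like polarizable continuum model of acetonitrile this step's barrier goes from 5.6 kcal/mol to 8.3 kcal/mol, and the shift is +2.7 kcal/mol. Across the 305 steps counted in this class, the shifts centre on a median of +1.8 kcal/mol, with eight of ten inside +1.1 kcal/mol to +2.6 kcal/mol; this step belongs to those counted and lies above that span. If a further step of this class is in question, the barrier in the gas phase plus 1.8 kcal/mol serves as the estimate of the one in the conductor-like model of acetonitrile, the margin being 0.8 kcal/mol, the farthest that the span runs from its median; no error of a continuum model is in that margin, only the spread of the shift. For the step at hand, 5.6 kcal/mol plus 1.8 kcal/mol gives 7.4 kcal/mol; the calculation in the conductor-like model of acetonitrile gives 8.3 kcal/mol; the gap, 0.9 kcal/mol, lies outside the margin; had nothing been added, 2.7 kcal/mol would lie between the two.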